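Before any claim is made, what do the drawings show? The molecule `Cl[C:6]#[N+:9][N-:2]c1ccccc1` carries chlorine on C6 and a phenyl ring on N2, with N9 between them. Its partner in one reaction is `Fc1c(F)c(F)c([C:7]#[CH:5])c(F)c1F`, with the pentafluorophenyl group on C7 and hydrogen on C5. Its partner in the other is `C1COC([C:7]#[CH:5])O1`, with the 1,3-dioxolan-2-yl group on C7 and again hydrogen on C5. C6-C7 forms and N2-C5 forms, and the product `Fc1c(F)c(F)c(-[c:7]2[cH:5][n:2](-c3ccccc3)[n:9][c:6]2Cl)c(F)c1F` has a new ring of five atoms. Only the group on C7 differs, and C7 is an atom that gains a bond.

From these structures the forecaster reasoned that the saturated acetal carbon of the 1,3-dioxolan-2-yl group could neither conjugate with the alkyne nor delocalize the charge building at C7. The forecaster thought the pentafluorophenyl ring would conjugate with the alkyne and lower its empty orbital. It reasoned that this should improve the interaction with the filled orbital of the chloro partner. The forecaster concluded that the pentafluorophenyl member would have the lower barrier, and it guessed the size of the gap.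

The level here is ωB97M-V/def2-TZVP//B3LYP-D3(BJ)/def2-SVP in the gas phase and the kind of energy electronic energy, save where another is named; a barrier is measured from the complex of the two partners. The blind forecast that the pentafluorophenyl member would have the lower barrier does not hold: the barrier in electronic energy above the complex of the two partners at ωB97M-V/def2-TZVP//B3LYP-D3(BJ)/def2-SVP in the gas phase for the pentafluorophenyl member, 11.4 kcal/mol, is higher than that for the 1,3-dioxolan-2-yl member, 7.0 kcal/mol. On the size of the gap, the blind forecast of 2.0 kcal/mol for the gap by which the pentafluorophenyl member would lie below the other, both barriers taken in electronic energy above the complex of the two partners at ωB97M-V/def2-TZVP//B3LYP-D3(BJ)/def2-SVP in the gas phase, came out 6.4 kcal/mol too large. Taken from the pentafluorophenyl group to the 1,3-dioxolan-2-yl group on C7, the barrier in electronic energy above the complex of the two partners at ωB97M-V/def2-TZVP//B3LYP-D3(BJ)/def2-SVP in the gas phase of the 1,3-dioxolan-2-yl member lies 4.4 kcal/mol below that of the pentafluorophenyl member. How far does that difference hang on the level? The pentafluorophenyl member has a barrier of 9.8 kcal/mol in electronic energy above the complex of the two partners at B3LYP-D3(BJ)/def2-SVP in the gas phase for the pentafluorophenyl member. The 1,3-dioxolan-2-yl member comes to a barrier of 4.8 kcal/mol in electronic energy above the complex of the two partners at B3LYP-D3(BJ)/def2-SVP in the gas phase for the 1,3-dioxolan-2-yl member.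

What has to be looked at now is where the bonds stand in each transition state. By bond order is meant the Wiberg bond order in the IAO basis, at B3LYP-D3(BJ)/def2-SVP. The group sits on C7, and the question there is the length of C6-C7. The pentafluorophenyl member has lengths of 2.38 Å for C6-C7 and 2.40 Å for N2-C5 at the transition state of the pentafluorophenyl member, and the 1,3-dioxolan-2-yl member has lengths of 2.38 Å for C6-C7 and 2.48 Å for N2-C5 at the transition state of the 1,3-dioxolan-2-yl member. How far has each bond come? The two members are about the same in the C6-C7 distance, the share of its change in bond order that C6-C7 has made and the share of its change in bond order that N2-C5 has made, all at the transition state. And how do the two new bonds stand to each other within one member? At the transition state of the pentafluorophenyl member, C6-C7 and N2-C5 are about equally far along, and C6-C7 and N2-C5 are about equally far along at the transition state of the 1,3-dioxolan-2-yl member. What of the place of the transition state along the path? The transition state is early in both members. Where does each path end? The reaction energy in electronic energy between the minima at the two ends of the path at ωB97M-V/def2-TZVP//B3LYP-D3(BJ)/def2-SVP in the gas phase for the pentafluorophenyl member, -110.5 kcal/mol, is higher than that for the 1,3-dioxolan-2-yl member, -116.3 kcal/mol.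

That leaves N2-C5, at C5 next to the carbon that carries the group. Set side by side, N2-C5 at the transition state of the 1,3-dioxolan-2-yl member, 2.48 Å, is longer than that bond at the transition state of the pentafluorophenyl member, 2.40 Å. Does the N2-C5 distance at the transition state go along with the barrier here?

In this pair the lower barrier in electronic energy above the complex of the two partners at ωB97M-V/def2-TZVP//B3LYP-D3(BJ)/def2-SVP in the gas phase goes with the longer N2-C5 distance at the transition state.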